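Seeing `N#CC[C:6](=[O:2])/[CH:7]=[CH:8]\[O:1][SiH3:3]>>N#CC/[C:6]([O:2][SiH3:3])=[CH:7]/[CH:8]=[O:1]`, the forecaster thought of a silyl group swinging from one oxygen across to the other. I begin there too. The step drawn here, read from left to right, is a 1,5-shift of a silyl group between the two oxygens of a silyl enol ether of a 1,3-dicarbonyl compound.

I read the drawing atom by atom. On the left, silicon is bonded to O1, and O1 is bonded to C8. C8 is doubly bonded to C7, and C7 is joined to C6. C6 carries the carbonyl oxygen O2 and the cyanomethyl group. O2 has no silicon on it. On the right, silicon is bonded to O2, and C8 carries the carbonyl. So O2-Si3 forms and O1-Si3 breaks. C6-C7 rises to a double bond and C7-C8 drops to a single bond. C8-O1 rises to a double bond and O2-C6 drops to a single bond. No carbon atom changes its neighbours. I keep that reading and move on.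

Now the forecaster's line, one step at a time. It reasoned that the chain from O1 to O2 was conjugated. The forecaster argued that O2 was already placed to reach the silicon. It pictured silicon bound partially to both oxygens in the transition state. The forecaster thought that silicon tolerated such a hypervalent arrangement well. It judged both oxygens to be good donors. Those two points should keep the barrier under what a carbon-centred shift would need. The forecaster expected a real cost all the same, because the silyl group had to leave its oxygen and the conjugation had to reorganize. It reasoned that the cyanomethyl group would make the product marginally less stable than the reactant. The transition state should therefore be central. Both silicon-oxygen distances should be stretched beyond a normal single bond. The forecaster expected them to be close to equal. It expected the forming bond to O2 to be a touch longer than the breaking bond to O1. The forecaster guessed one figure for each distance and one for the barrier.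

I turn to the calculation and take one question at a time. Is there a true saddle between the two ends? The optimised structure has a single imaginary frequency of 273i cm-1. Along the path the bonds change in one stage.

What happens around silicon? I take the bond that breaks. The reactant end holds O1-Si3 at 1.72 Å at the reactant end of the path. The saddle point then has O1-Si3 at 1.91 Å at the transition state, and the forecast of 1.93 Å for O1-Si3 is 0.02 Å longer than the calculated value and counts as a hit. Now the bond that forms. The product end has O2-Si3 at 1.73 Å at the product end of the path. The transition state carries O2-Si3 at 1.92 Å at the transition state. The forecast of 1.98 Å for O2-Si3 is 0.06 Å longer than the calculated value and counts as a hit. Side by side, O2-Si3 at the transition state, 1.92 Å, and O1-Si3, 1.91 Å, are about the same.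

Which bonds carry the motion across the saddle? Of the stretching of the two forming and breaking bonds in the imaginary mode, O2-Si3 makes up 48%. Of the stretching of the two forming and breaking bonds in the imaginary mode, O1-Si3 makes up 52%.

How far have the bonds come? Charges are IAO charges and bond orders are Wiberg bond orders in the IAO basis, at B3LYP-D3(BJ)/def2-SVP. Around silicon the transition state has a bond order of 0.46 for O2-Si3 at the transition state and a bond order of 0.47 for O1-Si3. Along the carbon chain it has a bond order of 1.37 for C6-C7 and a bond order of 1.36 for C7-C8. For the two carbon-oxygen bonds I note a bond order of 1.45 for C8-O1 and a bond order of 1.41 for O2-C6. On the forming side, O2-Si3 has covered 61% of the way to its product bond order. On the breaking side, O1-Si3 has covered 40% of the way to its product bond order. On average the two forming and breaking bonds stand at 51% of their change in bond order. As for the look of the saddle, the blind forecast that the transition state would be central holds: the transition state is central.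

Where does the charge sit? On the oxygen that gives up silicon I find a charge of -0.51 e on O1 at the reactant end of the path, and then a charge of -0.44 e on O1 at the transition state. On the oxygen that receives it I find a charge of -0.44 e on O2 at the reactant end of the path, and then a charge of -0.46 e on O2 at the transition state. For the migrating atom I note a charge of 0.87 e on Si3 at the reactant end of the path, and then a charge of 0.85 e on Si3 at the transition state.

One question remains, and it is the height of the climb. Energies are given in electronic energy at ωB97M-V/def2-TZVP//B3LYP-D3(BJ)/def2-SVP in the gas phase, unless something else is named, and a barrier is counted from the minimum at the reactant end of the path. Does a continuum medium move the climb? Going from the gas phase to a conductor-like polarizable continuum model of toluene at B3LYP-D3(BJ)/def2-SVP, in electronic energy, moves the barrier, counted from the reactant at its lowest located minimum, by 0.7 kcal/mol, which counts as about the same. Going from the gas phase to a conductor-like polarizable continuum model of acetonitrile at B3LYP-D3(BJ)/def2-SVP, in electronic energy, lowers the barrier, counted from the reactant at its lowest located minimum, by 1.4 kcal/mol.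

Now the height itself. With the saddle point and the minima on both sides kept as optimised at B3LYP-D3(BJ)/def2-SVP, the barrier in electronic energy above the minimum at the reactant end of the path in the gas phase comes to 6.9 kcal/mol at B3LYP-D3(BJ)/def2-SVP, 7.6 kcal/mol at B3LYP-D3(BJ)/def2-TZVP, 8.9 kcal/mol at M06-2X/6-311+G(d,p), 6.5 kcal/mol at M06-2X/6-31G(d) and 6.6 kcal/mol at ωB97M-V/def2-TZVP. The blind forecast of 18.0 kcal/mol for the barrier in electronic energy above the minimum at the reactant end of the path at ωB97M-V/def2-TZVP//B3LYP-D3(BJ)/def2-SVP in the gas phase lies 11.4 kcal/mol over the calculated value.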